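In `CN(C)C(=O)[CH:7]=[N+:3]=[N-:9].COC(=O)OC[C:8]#[CH:6]>>COC(=O)OC[C:8]1=[CH:6][C@@H:7](C(=O)N(C)C)[N:3]=[N:9]1`, C7 carries a hydrogen and the dimethylamide group, and N9 is the terminal nitrogen of the diazo unit. On the other molecule, C6 is the terminal alkyne carbon with its hydrogen. C8 bears a methylene group, and that methylene carries the carbonate group.

As drawn, from left to right, this step is a 1,3-dipolar cycloaddition of a diazo compound to an alkyne.

The bonds C7-C6 and N9-C8 form, and C7-N3 drops to a single bond. C6-C8, drawn triple in the alkyne, is drawn double in the product. The product `COC(=O)OCC1=C[C@@H](C(=O)N(C)C)N=N1` has a five-membered ring. At the transition state the reacting atoms form a ring of five atoms, and the amide carbonyl group is s-trans to the C7-N3 bond.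

The forecaster reasoned that the dimethylamide group on C7 would pull electron density from the dipole and raise the barrier a little. It also expected a better match between this dipole and the alkyne. The forecaster judged that the carbonate group would act on C8 only mildly from its place one carbon removed. The forecaster thought that the s-trans arrangement would pay a small conformational penalty. For the overall energy change, the forecaster reasoned that two new bonds replacing one alkyne pi bond and the pi system of the dipole would release much energy. It expected the lost conjugation between the amide carbonyl and the diazo unit to trim that release.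

What follows is electronic energy at ωB97M-V/def2-TZVP on geometries from B3LYP-D3(BJ)/def2-SVP in the gas phase, with each barrier counted from the separated molecules, wherever nothing else is named. The calculation gives a barrier of 17.1 kcal/mol at ωB97M-V/def2-TZVP//B3LYP-D3(BJ)/def2-SVP in the gas phase, in electronic energy, above the separated molecules. The blind forecast of 18.0 kcal/mol for the barrier in electronic energy above the separated molecules at ωB97M-V/def2-TZVP//B3LYP-D3(BJ)/def2-SVP in the gas phase proved 0.9 kcal/mol too high, which counts as a hit.

Turning to the level of theory, one set of structures, the saddle point and the minima on both sides as optimised at B3LYP-D3(BJ)/def2-SVP, gives a barrier in electronic energy above the separated molecules in the gas phase of 11.9 kcal/mol at B3LYP-D3(BJ)/def2-SVP, 10.0 kcal/mol at B3LYP-D3(BJ)/6-31G(d), 18.8 kcal/mol at M06-2X/def2-TZVP, 11.5 kcal/mol at PBE0-D3(BJ)/def2-SVP and 17.1 kcal/mol at ωB97M-V/def2-TZVP. Against the level of the geometries, from B3LYP-D3(BJ)/def2-SVP to B3LYP-D3(BJ)/6-31G(d)//B3LYP-D3(BJ)/def2-SVP the barrier, counted from the separated molecules, falls by 1.9 kcal/mol; both barriers are in electronic energy in the gas phase. In the same comparison, from B3LYP-D3(BJ)/def2-SVP to M06-2X/def2-TZVP//B3LYP-D3(BJ)/def2-SVP the barrier, counted from the separated molecules, rises by 6.9 kcal/mol; both barriers are in electronic energy in the gas phase. Finally, from B3LYP-D3(BJ)/def2-SVP to PBE0-D3(BJ)/def2-SVP//B3LYP-D3(BJ)/def2-SVP the barrier, counted from the separated molecules, moves by 0.4 kcal/mol: the two values count as about the same; both barriers are in electronic energy in the gas phase.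

The step ends at a reaction energy of -50.3 kcal/mol at ωB97M-V/def2-TZVP//B3LYP-D3(BJ)/def2-SVP in the gas phase, in electronic energy, between the minima at the two ends of the path. The geometry's own level gives a reaction energy of -46.7 kcal/mol at B3LYP-D3(BJ)/def2-SVP in the gas phase, in electronic energy, between the minima at the two ends of the path. The calculation also has a reaction energy of -52.9 kcal/mol at ωB97M-V/def2-TZVP//B3LYP-D3(BJ)/def2-SVP in the gas phase, in electronic energy, between the separate, relaxed molecules of the two sides. The blind forecast of -38.0 kcal/mol for the reaction energy in electronic energy between the separate, relaxed molecules of the two sides at ωB97M-V/def2-TZVP//B3LYP-D3(BJ)/def2-SVP in the gas phase proved 14.9 kcal/mol too high.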